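`C[C:4]([CH:3]=[CH2:7])=[CH2:5].N#C[C:8]#[C:6]C#N>>C[C:4]1=[CH:3][CH2:7][C:8](C#N)=[C:6](C#N)[CH2:5]1`

`N#C[C:4]([CH:3]=[CH2:7])=[CH2:5].N#C[C:8]#[C:6]C#N>>N#C[C:4]1=[CH:3][CH2:7][C:8](C#N)=[C:6](C#N)[CH2:5]1`

The pair shown is made of two reactions of a single class: each time, from left to right as drawn, a Diels-Alder reaction with an alkyne as the dienophile.

One group separates the two reactions: the group on C4 is a methyl group in the methyl member and a cyano group in the cyano member. On the left-hand side of each reaction stand two separate molecules. One is an open chain of four carbons, C7, C3, C4 and C5, with double bonds at C7-C3 and C4-C5 and a single bond at C3-C4. The other is the alkyne, whose triple bond C8-C6 has a cyano group on each carbon. On the right-hand side stands one molecule, a six-membered ring running C4, C3, C7, C8, C6, C5. Two new bonds form, C7-C8 and C5-C6, and these close the ring. C7-C3 drops to a single bond, C4-C5 drops to a single bond, and C3-C4 rises to a double bond. The triple bond C8-C6 becomes a double bond. No pair of atoms bonded on the left stands apart on the right. On both sides the changed group sits directly on C4, an atom whose bonds change: on the left on the double bond C4-C5, on the right on the double bond C3-C4. C4 has neither new ring-closing bond of its own, and it stands next to C5, one end of C5-C6.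

A reaction energy is, for both members, the difference between the separate, relaxed molecules of the two sides, left-hand side subtracted from right-hand side; a difference of 1.0 kcal/mol or less is too close to call; above that, the lower reaction energy is the more negative or less positive one; structures are not part of the comparison: reactants and products are those of B3LYP-D3(BJ)/def2-SVP, and so are the harmonic frequencies; the four reaction energies are computed at B3LYP-D3(BJ)/def2-SVP for the gas phase; zero-point correction means adding, for each molecule, the energy that its harmonic vibrations keep at absolute zero.

In electronic energy the methyl member shows a reaction energy of -68.5 kcal/mol, the cyano member one of -66.5 kcal/mol; the two differ by 2.0 kcal/mol, with the methyl member the lower.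

For the reaction energy in the zero-point-corrected energy the calculation returns -64.3 kcal/mol for the methyl member and -62.2 kcal/mol for the cyano member, so that the methyl member lies 2.1 kcal/mol lower.

The difference, the cyano member's reaction energy less the methyl member's, is itself a reaction energy: that of a formal exchange, the cyano member's reaction run forwards and the methyl member's run backwards.

As the kind of energy changes, the methyl member's reaction energy shifts by +4.2 kcal/mol, the cyano member's by +4.3 kcal/mol; the difference reads +2.0 kcal/mol in electronic energy and +2.1 kcal/mol in the zero-point-corrected energy and so changes by 0.1 kcal/mol.

For this class the count runs over 112 pairs, which draw on 157 reactions: the median shift of a reaction energy is 4.7 kcal/mol in size, the median change of a difference 0.2 kcal/mol; eight in ten differences change by 0.4 kcal/mol or less; for the 92 pairs that can be ranked in electronic energy, the ranking in the zero-point-corrected energy is the same in 90, reversed in none and too close to call in 2; this pair was itself counted for the class.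

Looking ahead to the next pair of this class, no correction is applied: the difference in electronic energy is taken over in the zero-point-corrected energy, and eight times out of ten that misses by 0.4 kcal/mol or less; the lower member stays the lower in 90 of 92 pairs that can be ranked; one reaction energy alone shifts by 4.7 kcal/mol in the median, at least double the 0.2 kcal/mol of a difference; the 0.4 kcal/mol reflects how the differences scatter, not how accurate the harmonic treatment is.

In this pair the difference changes by 0.1 kcal/mol, within the rule's 0.4 kcal/mol; the methyl member stays the lower member, in electronic energy and in the zero-point-corrected energy.

How often such an estimate holds was counted on some computed cases of the class; for further cases it may hold less often.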